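On seeing the structures, the forecaster thought of a four-centre insertion, in which one single bond would add across a double bond. The two molecules are `N[NH:7][CH:6]=O` and `C/[CH:4]=[CH:1]\N`, and the product is `C[C@H:4]([NH:7]N)[C@@H:1](N)[CH:6]=O`. Read off the drawings, C1-C6 forms, C4-N7 forms, N7-C6 breaks, and C1-C4 drops to a single bond. The reacting atoms make a ring of four atoms at the transition state.

How costly should such a step be? The forecaster reasoned that a thermal addition of this kind would have no cheap pericyclic route. It reasoned that the amino group would push electron density onto C4. The forecaster judged that C4 would then have to meet an electron-rich nitrogen, and that C1 would have to meet an electron-poor carbonyl carbon. The forecaster concluded that the polarities would be mismatched at both new bonds, so that no stabilisation by charge transfer should help. Giving up the amide character of N7-C6 was expected to add to the cost. The barrier was therefore expected to be very high.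

What should the saddle point look like? Both new bonds were expected to be partly made. The forecaster thought the carbon-carbon contact would be the shorter of the two, since it judged the attack on the carbonyl carbon to be the better-matched interaction. The forecaster argued that the amide bond would have to be breaking before the new bonds could pay off, so the transition state should be central.

Now to the calculation, and to names for the two molecules: partner A is `N[NH:7][CH:6]=O`, which bears C6 and N7, and partner B is `C/[CH:4]=[CH:1]\N`, which bears C1 and C4.

Where do the new bonds stand at the saddle point? The optimised structure has C1-C6 at 1.86 Å at the transition state. On this carbon-carbon distance, the forecast of 2.05 Å for C1-C6 is 0.19 Å longer than the calculated value. The other new contact appears as C4-N7 at 2.04 Å. The forecast of 2.10 Å for C4-N7 is 0.06 Å longer than the calculated value and counts as a hit. The bond that has to go is found as N7-C6 at 1.54 Å, against N7-C6 at 1.35 Å at the reactant end of the path.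

How high is the climb? For the energies, the level is ωB97M-V/def2-TZVP//B3LYP-D3(BJ)/def2-SVP in the gas phase and the energies are given in electronic energy, unless something else is named; a barrier is counted from the separated molecules. The geometry's own level yields a 53.4 kcal/mol barrier in electronic energy above the separated molecules at B3LYP-D3(BJ)/def2-SVP in the gas phase. A second functional returns a 56.8 kcal/mol barrier in electronic energy above the separated molecules at M06-2X/def2-TZVP//B3LYP-D3(BJ)/def2-SVP in the gas phase. The reference value is a 55.8 kcal/mol barrier in electronic energy above the separated molecules at ωB97M-V/def2-TZVP//B3LYP-D3(BJ)/def2-SVP in the gas phase. Set against that number, the blind forecast of 58.0 kcal/mol for the barrier in electronic energy above the separated molecules at ωB97M-V/def2-TZVP//B3LYP-D3(BJ)/def2-SVP in the gas phase lies 2.2 kcal/mol over the calculated value.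

What does each molecule pay to reach this shape? In the calculation, the electronic distortion energy of partner B at B3LYP-D3(BJ)/def2-SVP in the gas phase, 19.6 kcal/mol, is smaller than that of partner A, 33.8 kcal/mol. Between them there is an electronic interaction energy of 0.1 kcal/mol between the two distorted partners at the transition state at B3LYP-D3(BJ)/def2-SVP in the gas phase.

How far along the path does the saddle point lie? For what comes next, the charges are IAO charges and the bond orders are of Wiberg's kind, in the IAO basis, at B3LYP-D3(BJ)/def2-SVP. Bond by bond, C1-C6 has made 56% of its change in bond order at the transition state, while C4-N7 has made 38% of its change in bond order and N7-C6 has made 35% of its change in bond order. Over the set, the three forming and breaking bonds have made 43% of their change in bond order on average. As to the place of the saddle point, the blind forecast that the transition state would be central holds: the saddle point is central.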